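`C/[N+:1]([CH2-:3])=[CH:6]\C.C[C:5]#[C:9]Br`

Two bonds have to be made, C6-C9 and C3-C5, and no bond has to break outright in `C/[N+:1]([CH2-:3])=[CH:6]\C.C[C:5]#[C:9]Br>>C[N:1]1[CH2:3][C:5](C)=[C:9](Br)[C@@H:6]1C`. The step drawn here, read from left to right, is a 1,3-dipolar cycloaddition of an azomethine ylide to an alkyne. The azomethine ylide `C/[N+:1]([CH2-:3])=[CH:6]\C` is built around N1, which carries a formal positive charge and a methyl group. N1 is joined by a single bond to C3, a methylene end with a formal negative charge, and by a double bond to C6, which bears one hydrogen and a methyl group. The geometry about that double bond is drawn as fixed. The alkyne `C[C:5]#[C:9]Br` has its triple bond between C5 and C9, and its two ends differ: C5 bears a methyl group and C9 a bromine atom. Neither alkyne carbon carries a hydrogen. The reacting ends of the ylide are C3 and C6. As drawn, C3 is joined to the methyl-bearing C5, and C6 to the bromine-bearing C9. C6-N1 drops to a single bond, and C9-C5 drops to a double bond. At the saddle point, N1, C3, C5, C9 and C6 form a ring of five atoms. The product `C[N:1]1[CH2:3][C:5](C)=[C:9](Br)[C@@H:6]1C` is a neutral five-membered ring with one double bond, between C5 and C9, and the formal charges on N1 and C3 are gone. N1 keeps its methyl group, C5 its methyl group and C9 its bromine atom, while C6, bearing its hydrogen and methyl group, is a stereocentre drawn with one configuration. On geometries from B3LYP-D3(BJ)/def2-SVP throughout: electronic energies in the gas phase, with barriers from the complex of the two partners. The barriers here count from the complex to which the two molecules first bind: at B3LYP-D3(BJ)/def2-SVP it lies 5.3 kcal/mol below them, and from them the barrier would read -3.7 kcal/mol, a negative number. The depth of the complex is no sharp number here: in a double-zeta basis close partners borrow each other's basis functions, and that lowers both the complex and the transition state by a few kcal/mol against the separated molecules. 1.6 kcal/mol at B3LYP-D3(BJ)/def2-SVP, 2.2 kcal/mol at B3LYP-D3(BJ)/def2-TZVP: this step's barrier moves by +0.6 kcal/mol between the two. The 137 steps of its class computed alike show +0.9 kcal/mol in the median for that change, eight of ten between +0.2 kcal/mol and +1.4 kcal/mol: this step lies inside that span. In eight of ten or more of these steps the class's median, added to the barrier at B3LYP-D3(BJ)/def2-SVP, gave the barrier at B3LYP-D3(BJ)/def2-TZVP to within 0.7 kcal/mol: on a next step of the class computed alike allow for that much. This step's own sum, 2.5 kcal/mol, misses its barrier at B3LYP-D3(BJ)/def2-TZVP by 0.3 kcal/mol: within the allowance; without the median added the miss is 0.6 kcal/mol; this step is itself among the 137 steps counted.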